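The 4-bromophenyl member as drawn: `Brc1ccc(/[CH:4]=[CH:1]/[CH2:9][B:5]2OCCO2)cc1>>Brc1ccc([C@H:4]([CH:1]=[CH2:9])[B:5]2OCCO2)cc1`. The trimethylsilyl member as drawn: `C[Si](C)(C)/[CH:4]=[CH:1]/[CH2:9][B:5]1OCCO1>>C[Si](C)(C)[C@@H:4]([CH:1]=[CH2:9])[B:5]1OCCO1`. As drawn, from left to right, either reaction is a 1,3-borotropic shift of an allylboron compound.

Common to both members: a three-carbon chain C9, C1, C4, with a boron on the methylene end C9 and a trans double bond between C1 and C4. The boron sits in a five-membered ring with two oxygens and two methylene carbons, and that ring comes through untouched. B5-C4 forms and B5-C9 breaks, so boron swaps its carbon, C9 for C4. C1-C4 drops to a single bond and C9-C1 rises to a double bond.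

The one group changed is the one on C4. In the 4-bromophenyl member it is a benzene ring bonded to C4 through one ring carbon, with bromine on the ring carbon para to that link. In the trimethylsilyl member it is a silicon carrying three methyl groups, bonded straight to C4. In both, the group stands directly on an atom that gains a bond, the new one to B5, and two atoms along the chain from C9, the carbon that loses boron.

The products are allylboron compounds too: C4 carries its hydrogen, the group and the boron, and is joined to a vinyl unit of C1 and C9 with a terminal methylene. Each product is drawn with one defined configuration at C4.

Which barrier is the lower is said only for gaps over 1.0 kcal/mol; each structure is optimised at B3LYP-D3(BJ)/def2-SVP, and the harmonic frequencies are computed on it at the same level; for either member a barrier is the height above the reactant at its lowest located minimum; every barrier below is computed at B3LYP-D3(BJ)/def2-SVP in the gas phase; a free energy here means 298.15 K and an ideal gas at 1 atm for every molecule. For the 4-bromophenyl member the barrier in electronic energy is 42.0 kcal/mol, for the trimethylsilyl member it is 38.5 kcal/mol, a gap of 3.5 kcal/mol with the trimethylsilyl member as the lower. The 4-bromophenyl member comes to a barrier of 44.1 kcal/mol in free energy, the trimethylsilyl member to one of 41.3 kcal/mol; between the two lies a gap of 2.8 kcal/mol, the trimethylsilyl member being the lower. Between electronic energy and free energy the two barriers move by +2.1 kcal/mol (the 4-bromophenyl member) and +2.8 kcal/mol (the trimethylsilyl member): the gap (the trimethylsilyl member's barrier less the 4-bromophenyl member's) goes from -3.5 kcal/mol to -2.8 kcal/mol and so moves by 0.7 kcal/mol. Taking the counted pairs of the class together, 90 pairs of 91 reactions, a single barrier moves by a median of 2.5 kcal/mol, the gap of a pair by a median of 0.6 kcal/mol, signs left aside; eight of ten gaps stay within 1.0 kcal/mol; 56 of the pairs have a gap that is called in electronic energy: in free energy the order is kept in 52 of these, turned round in none and too close to call in 4; the count takes in this pair too. If a further pair of this class is in question, the gap in free energy is usually found within 1.0 kcal/mol of the gap in electronic energy; the barriers themselves move at least twice as far: 2.5 kcal/mol in the median against 0.6 kcal/mol; the 1.0 kcal/mol comes from the spread of the gaps' moves and says nothing of the error of the harmonic treatment. This pair's own move of the gap, 0.7 kcal/mol, lies within the 1.0 kcal/mol that covers eight cases of ten; the trimethylsilyl member has the lower barrier in electronic energy and in free energy alike: the order holds.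

How often such an estimate holds was counted on some computed cases of the class; for further cases it may hold less often.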